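The groups around the reacting atoms can be read straight from the drawing: `CO[C:4](=[CH2:3])[CH-:5][N+:1]#[C:2]c1ccc(C)cc1>>CO[C:4]1=[CH:5][N:1]=[C:2](c2ccc(C)cc2)[CH2:3]1`. A methoxy group sits on C4, and C4 carries the methylene end C3 through a double bond. C5 is the carbon with the formal negative charge, and it stands between C4 and N1, which has the formal positive charge. Beyond N1 lies C2, triply bonded to N1 and bearing a para-methylphenyl ring.

As drawn, from left to right, this step is a 1,5-electrocyclisation of a C-vinyl nitrile ylide.

One new bond is drawn, C2-C3, and it closes a five-membered ring of N1, C2, C3, C4 and C5. In the same step C4-C3 drops to a single bond, C5-C4 rises to a double bond, and C2-N1 is drawn as a double bond in the product.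

How high is the climb to that ring? How much does the figure move with the kind of energy, and how much with the method on the same structures? For a common reference, note that energies are given in electronic energy at ωB97M-V/def2-TZVP//B3LYP-D3(BJ)/def2-SVP in the gas phase and a barrier is counted from the reactant at its lowest located minimum, unless something else is named.

Ring closure in the calculation carries an 11.2 kcal/mol barrier at ωB97M-V/def2-TZVP//B3LYP-D3(BJ)/def2-SVP in the gas phase, in electronic energy, above the reactant at its lowest located minimum. Zero-point energy is the vibrational energy that a molecule keeps even at absolute zero. With that term included, the step carries a 10.9 kcal/mol barrier at ωB97M-V/def2-TZVP//B3LYP-D3(BJ)/def2-SVP in the gas phase, in electronic energy with zero-point energy, above the reactant at its lowest located minimum. Enthalpy is the next kind, and here the step shows a 10.3 kcal/mol barrier at ωB97M-V/def2-TZVP//B3LYP-D3(BJ)/def2-SVP in the gas phase, in enthalpy, above the reactant at its lowest located minimum. Free energy puts the step at a 12.0 kcal/mol barrier at ωB97M-V/def2-TZVP//B3LYP-D3(BJ)/def2-SVP in the gas phase, in free energy (harmonic, 1 atm), above the reactant at its lowest located minimum. Handling the low modes in the Grimme way puts it at an 11.5 kcal/mol barrier at ωB97M-V/def2-TZVP//B3LYP-D3(BJ)/def2-SVP in the gas phase, in free energy (low modes after Grimme, 1 atm), above the reactant at its lowest located minimum. A change of standard state leads to a 12.0 kcal/mol barrier at ωB97M-V/def2-TZVP//B3LYP-D3(BJ)/def2-SVP in the gas phase, in free energy (harmonic, 1 M), above the reactant at its lowest located minimum and to an 11.5 kcal/mol barrier at ωB97M-V/def2-TZVP//B3LYP-D3(BJ)/def2-SVP in the gas phase, in free energy (low modes after Grimme, 1 M), above the reactant at its lowest located minimum.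

Now keep the geometries and change the method. In the calculation, one set of structures, the saddle point and the minima on both sides as optimised at B3LYP-D3(BJ)/def2-SVP, gives a barrier in electronic energy above the reactant at its lowest located minimum in the gas phase of 12.5 kcal/mol at B3LYP-D3(BJ)/def2-SVP, 12.5 kcal/mol at B3LYP/6-31G(d), 13.3 kcal/mol at M06-2X/6-311+G(d,p), 12.4 kcal/mol at ωB97X-D/6-311+G(d,p) and 11.2 kcal/mol at ωB97M-V/def2-TZVP. Each alternative can then be held against the level that produced the geometries. For the first one, set against B3LYP-D3(BJ)/def2-SVP, B3LYP/6-31G(d)//B3LYP-D3(BJ)/def2-SVP moves the barrier, counted from the reactant at its lowest located minimum, by 0.0 kcal/mol: the two values count as about the same; both barriers are in electronic energy in the gas phase. For the second, set against B3LYP-D3(BJ)/def2-SVP, M06-2X/6-311+G(d,p)//B3LYP-D3(BJ)/def2-SVP moves the barrier, counted from the reactant at its lowest located minimum, by 0.8 kcal/mol: the two values count as about the same; both barriers are in electronic energy in the gas phase. For the third, set against B3LYP-D3(BJ)/def2-SVP, ωB97X-D/6-311+G(d,p)//B3LYP-D3(BJ)/def2-SVP moves the barrier, counted from the reactant at its lowest located minimum, by 0.1 kcal/mol: the two values count as about the same; both barriers are in electronic energy in the gas phase.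

The barrier leads on to the ring `COC1=CN=C(c2ccc(C)cc2)C1`. The step shows a reaction energy of -38.7 kcal/mol at B3LYP-D3(BJ)/def2-SVP in the gas phase, in electronic energy, between the minima at the two ends of the path. It also shows a reaction energy of -44.7 kcal/mol at ωB97M-V/def2-TZVP//B3LYP-D3(BJ)/def2-SVP in the gas phase, in electronic energy, between the minima at the two ends of the path.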